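`COC(=O)O[C:4](=[CH2:1])[CH2:6][O:9][S@@:2](C)=O`

The carbon C4 carries the oxygen of a methyl carbonate group and has two carbon neighbours: the methylene end C1, doubly bonded to it, and the methylene C6, singly bonded to it. C6 holds O9, and O9 is joined to S2, which also bears a methyl group and a doubly bonded oxygen. That is the reactant, `COC(=O)O[C:4](=[CH2:1])[CH2:6][O:9][S@@:2](C)=O`, and the product on the other side is `COC(=O)O[C:4]([CH2:1][S@:2](C)(=O)=[O:9])=[CH2:6]`.

As drawn, from left to right, this step is a [2,3] rearrangement of an allyl sulfinate to an allyl sulfone.

The new bond on the product side is C1-S2, between the methylene end of the reactant's double bond and the sulfur. The bond that is gone is C6-O9, which joined the other methylene to the oxygen of the sulfinate. C1-C4 drops to a single bond, and C4-C6 rises to a double bond. In the product, C6 is the methylene end of the double bond, and C1 is a methylene between C4 and S2. O9-S2 rises to a double bond as well. S2 has three neighbours in the reactant and four in the product: two doubly bonded oxygens, the methyl group and C1.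

Only the level of the energy changes: the geometries are those of B3LYP-D3(BJ)/def2-SVP; the comparison is of electronic energies in the gas phase; reaction energies are differences between the reactant and the product, each at its lowest located minimum.

For this step the calculation gives a reaction energy of 3.2 kcal/mol at B3LYP-D3(BJ)/def2-SVP and of -11.4 kcal/mol at ωB97M-V/def2-TZVP: a shift of -14.6 kcal/mol; the two levels give the reaction energy opposite signs.

Within the class, over 97 counted steps, the same change of level shifts the reaction energy by -14.6 kcal/mol in the median, by -15.5 kcal/mol to -13.5 kcal/mol in eight of ten; this step is among those counted and lies inside that span.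

As to a further step of the class, the estimate of the reaction energy at ωB97M-V/def2-TZVP is the value at B3LYP-D3(BJ)/def2-SVP less 14.6 kcal/mol, give or take 1.1 kcal/mol (how far the span above reaches from its median); the margin is on the shift between the two levels alone, not on how accurate either level is.

Worked on this step, 3.2 kcal/mol less 14.6 kcal/mol makes -11.4 kcal/mol: the value at ωB97M-V/def2-TZVP, to the tenth.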